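The question: for the step `C[C@@:5](c1ccc(F)cc1)([CH3:2])[O:6][CH:8]=[O:7]>>C[C:5](c1ccc(F)cc1)=[CH2:2].[O:6]=[CH:8][OH:7]`, how high is the barrier, how long are the changing bonds at the transition state, and how far along is that transition state?

The forecaster could see the structures, the bonds that change, the level, the medium and what was asked, but it could see no number of the calculation. As drawn, from left to right, this step is an ester pyrolysis (syn elimination of an acid from a carboxylic or carbonic ester). In the drawing, C5 is a tertiary carbon. It carries a methyl group, the fluorophenyl ring, the methyl carbon C2 and the ester oxygen O6. O6 is bonded to C8, and C8 carries one hydrogen of its own and the doubly bonded O7. H2 is one of the hydrogens on C2. As drawn, H2-C2 breaks, C5-O6 breaks and H2-O7 forms, so two bonds break and one forms. C2-C5 rises to a double bond, O6-C8 rises to a double bond, and C8-O7 drops to a single bond. The transition state holds these atoms in a ring of six: H2, C2, C5, O6, C8 and O7.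

The forecaster reasoned that a positive charge would develop at C5 as C5-O6 stretched. It reasoned that the extra methyl group and the fluorophenyl ring would both stabilise that charge. It argued that this stabilisation would pull the transition state toward a more ionic character. The forecaster concluded that cleavage of C5-O6 should run ahead of the proton transfer. It expected H2 to stay fairly close to C2 and only modestly advanced toward O7. The forecaster inferred that H2-C2 would be stretched only modestly from a normal bond and that the new H2-O7 contact would still be long. The forecaster concluded that an advanced heavy-atom coordinate and a lagging hydrogen coordinate would balance in a central transition state overall. For the barrier the forecaster assumed that such eliminations would need considerable heating. It reasoned that tertiary and benzylic substitution would each lower the barrier noticeably. It expected both effects to be present here.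

The calculation finds a saddle point with a single imaginary frequency of 825i cm-1. The path has a single stage. Of the stretching of the three forming and breaking bonds in the imaginary mode, H2-O7 makes up 59%. Of the stretching of the three forming and breaking bonds in the imaginary mode, C5-O6 makes up 3%.

Now the lengths. The carbon side of the transfer has H2-C2 at 1.10 Å at the reactant end of the path and H2-C2 at 1.23 Å at the transition state. The forecast of 1.30 Å for H2-C2 was 0.07 Å too long, which counts as a hit. On the oxygen side, formic acid has H2-O7 at 0.99 Å at the product end of the path, and the saddle point has H2-O7 at 1.44 Å at the transition state. The forecast of 1.35 Å for H2-O7 was 0.09 Å too short, which counts as a hit. The bond to the leaving oxygen shows C5-O6 at 1.47 Å at the reactant end of the path and C5-O6 at 2.29 Å at the transition state.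

Charges are IAO charges and bond orders are Wiberg bond orders in the IAO basis, at B3LYP-D3(BJ)/def2-SVP. Among the bonds that form and break, the saddle point has H2-C2 with a bond order of 0.58 at the transition state, H2-O7 with a bond order of 0.27 and C5-O6 with a bond order of 0.18. Around the ring it also has C2-C5 with a bond order of 1.26, O6-C8 with a bond order of 1.52 and C8-O7 with a bond order of 1.44. How far has each bond come? C5-O6 has made 79% of its change in bond order. H2-C2 has made 41% of its change in bond order. H2-O7 has made 34% of its change in bond order. The three forming and breaking bonds have made 51% of their change in bond order on average. The blind forecast that the transition state would be central holds: the transition state is central.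

Now the height. Unless something else is named, an energy here is an electronic energy at PBE0-D3(BJ)/def2-TZVP on geometries from B3LYP-D3(BJ)/def2-SVP in the gas phase, and a barrier is counted from the reactant at its lowest located minimum. For the overall step the calculation has a 16.0 kcal/mol reaction energy in electronic energy between the separate, relaxed molecules of the two sides at PBE0-D3(BJ)/def2-TZVP//B3LYP-D3(BJ)/def2-SVP in the gas phase. The step faces a barrier in electronic energy above the reactant at its lowest located minimum at PBE0-D3(BJ)/def2-TZVP//B3LYP-D3(BJ)/def2-SVP in the gas phase that comes to 39.3 kcal/mol. The blind forecast of 35.0 kcal/mol for the barrier in electronic energy above the reactant at its lowest located minimum at PBE0-D3(BJ)/def2-TZVP//B3LYP-D3(BJ)/def2-SVP in the gas phase was 4.3 kcal/mol too low.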